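The ring of reacting atoms at the saddle point of `[H]/N=[CH:7]/[N:4]=[C:6](N)N>>N=[C:7]=[N:4][CH:6](N)N` holds four atoms: C6, N4, C7 and H7. The steps of one class all share one pattern of changing bonds between the same elements; in this step a carbon-hydrogen bond forms, a carbon-hydrogen bond breaks, a carbon-nitrogen single bond becomes a double bond and a carbon-nitrogen double bond becomes a single bond; the members are steps that start from one molecule, taken from two public data sets and computed anew. In the steps of one class the same bonds change and the same ones share an atom; the members have at most 8 non-hydrogen atoms.

What is the starting molecule? `[H]/N=[CH:7]/[N:4]=[C:6](N)N` is an open-chain molecule with six non-hydrogen atoms, two carbons and four nitrogens. N4 stands between the two carbons, joined to C7 by a single bond and to C6 by a double bond. C7 bears H7 and a terminal nitrogen, which is double-bonded to C7 and carries one hydrogen. C6 bears two amino groups.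

Which bonds change, and between which atoms? H7 leaves C7 and ends on C6, the carbon on the other side of N4: C7-H7 breaks and C6-H7 forms in the same step. Between the two carbons, C7-N4 rises to a double bond and C6-N4 drops to a single bond.

What is new in the product? In `N=[C:7]=[N:4][CH:6](N)N`, C7 has two double bonds, one to N4 and one to the terminal nitrogen, and bears no hydrogen. C6 now has four single bonds, to the former H7, to N4 and to the two amino nitrogens.

One level throughout, B3LYP-D3(BJ)/def2-SVP, geometries and harmonic frequencies included; 298.15 K, an ideal gas at 1 atm; in this class one molecule passes through the saddle point; each barrier is taken from the minimum at the reactant end of the path. A Gibbs free energy of activation adds to the electronic barrier the changes in zero-point energy, thermal enthalpy and, times minus the temperature, entropy. In electronic energy the barrier is 67.1 kcal/mol, in free energy 63.2 kcal/mol: this step's correction comes to -3.9 kcal/mol. 46 steps of the class are counted: their median correction is -3.7 kcal/mol, and four of five run from -4.7 kcal/mol to -2.5 kcal/mol; this step's correction lies inside that range. With 3.7 kcal/mol taken off, the electronic barrier met the barrier in free energy within 1.2 kcal/mol in at least four of five counted steps; the same serves for a further step of the class. Tried on this step: 67.1 kcal/mol with 3.7 kcal/mol taken off comes to 63.4 kcal/mol; the calculation gives 63.2 kcal/mol: 0.2 kcal/mol off, inside the margin.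

How often such an estimate holds was counted on some computed cases of the class; for further cases it may hold less often.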